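Let us start with what is on the board. One partner is `O=[C:5]=[CH:7]F`: C5 carries the carbonyl oxygen and is doubly bonded to C7, and C7 carries a fluorine and a hydrogen. The other partner is `C1CO[CH:6]=[CH:2]C1`, a six-membered ring that holds one oxygen and one double bond. C6 is bonded to the ring oxygen; C2 is bonded to a ring methylene group. The product is `O=[C:5]1[C@H:7](F)[C@@H:6]2OCCC[C@H:2]12`, a four-membered ketone ring that shares an edge with the six-membered ring.

What has to happen is plain from the drawings. C7-C6 forms and C5-C2 forms. C7-C5 drops to a single bond, and C2-C6 drops to a single bond.

Before we look at any number, we hear the forecaster, who saw only the structures. The forecaster reasoned that C5 is the electrophilic centre of the first partner. It reasoned that the lone pair of the ring oxygen pushes electron density onto C2, so that C2 should be the nucleophilic end of the double bond. From this pairing it expected C5-C2 to change before C7-C6. The second bond should then close only past the saddle point, through a charge-separated geometry, so the forecaster pictured a path in two stages over a single transition state. The forecaster judged the two partners to be electronically suited to each other, so the barrier should stay moderate, yet it thought that bending the cumulated unit and building the small fused ring would keep it from being tiny. With one of the two new bonds still to come, the transition state should be early.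

Now we walk along the path, and we need our conventions: the level is B3LYP-D3(BJ)/def2-SVP in the gas phase and the energies are given in electronic energy, unless something else is named; a barrier is counted from the complex of the two partners. For everything on bonding, the bond orders are of Wiberg's kind, in the IAO basis and the charges are IAO charges.

We look at the two carbon-carbon gaps at the reactant end: 1% into the stretch of the path in which the bonds change, the electronic energy at B3LYP-D3(BJ)/def2-SVP in the gas phase stands at 1.7 kcal/mol above the complex of the two partners; C7-C6 is 2.98 Å long (bond order 0.01), C5-C2 is 2.51 Å long (0.11).

How high is the top of the climb? The path's own level yields a barrier of 4.8 kcal/mol in electronic energy above the complex of the two partners at B3LYP-D3(BJ)/def2-SVP in the gas phase. Beside it, single points on the same geometries put a barrier of 7.6 kcal/mol in electronic energy above the complex of the two partners at ωB97M-V/def2-TZVP//B3LYP-D3(BJ)/def2-SVP in the gas phase. On the height, then, the blind forecast of 14.0 kcal/mol for the barrier in electronic energy above the complex of the two partners at B3LYP-D3(BJ)/def2-SVP in the gas phase came out 9.2 kcal/mol too high.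

Where does that top lie among the bond changes? The transition state lies at 21% of the stretch of the path in which the bonds change. The blind forecast that the transition state would be early holds: judged by how far the bond changes have come, the transition state is early.

Next we keep an eye on the same two gaps beyond the saddle point, toward the product end: 76% into the stretch of the path in which the bonds change, the electronic energy at B3LYP-D3(BJ)/def2-SVP in the gas phase stands at 2.4 kcal/mol below the complex of the two partners; C7-C6 is 2.09 Å long (bond order 0.56), C5-C2 is 1.57 Å long (0.87).

Which bond goes at which time? In the calculation C5-C2 reaches half of its change at 22% of the stretch of the path in which the bonds change, and C7-C6 reaches half of its change at 68% of that stretch. Concerning the sequence, the blind forecast that C5-C2 would change before C7-C6 along the path holds: along the path C5-C2 changes before C7-C6.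

That leaves the form of the path as a whole: the forecast that the path would run in two stages holds: the path runs in two stages through a single transition state, with no minimum between them.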